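`CC/[CH:6]=[CH:7]/[CH2:8][B:9](OC)OC`

Boron B9 carries two methoxy groups and is bonded to the methylene carbon C8. C8 is joined to C7, C7 is double-bonded to C6, and C6 bears an ethyl group. The step is drawn as `CC/[CH:6]=[CH:7]/[CH2:8][B:9](OC)OC>>CC[C@H:6]([CH:7]=[CH2:8])[B:9](OC)OC`. B9-C8 breaks, the new bond B9-C6 forms, C8-C7 rises to a double bond and C7-C6 drops to a single bond. The step drawn here, read from left to right, is a 1,3-borotropic shift of an allylboron compound.

The forecaster reasoned that no intermediate was plausible, since boron would never leave the allyl framework. The forecaster pictured boron bridging C6 and C8 at once, with the pi system spread over C6, C7 and C8. Bond breaking and bond forming should then advance in concert, and the path should run in one stage through a single saddle. The forecaster argued that the oxygen lone pairs of the methoxy groups would already donate into the empty orbital on boron. Boron would have to pay for the loss of that donation as it bonded to two carbons at once, and the cyclic geometry should add to the cost. These two costs were expected to fix the height of the barrier. The forecaster concluded that the saddle should lie midway between the two ends, with the allyl fragment close to symmetric.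

For the energies that now come, unless something else is named, barriers are counted from the minimum at the reactant end of the path and given in electronic energy, in the gas phase, at B3LYP-D3(BJ)/def2-SVP. For the bonds around B9, by bond order is meant the Wiberg bond order in the IAO basis, by charge the IAO charge. Take B9 with its partners C6 and C8: at 25% of the stretch of the path in which the bonds change, the electronic energy at B3LYP-D3(BJ)/def2-SVP in the gas phase is 21.9 kcal/mol above the minimum at the reactant end of the path, with B9-C6 at 2.35 Å (bond order 0.16), B9-C8 at 1.60 Å (0.88). Where does the transition state lie? The transition state comes at 58% of the stretch of the path in which the bonds change. For the same two bonds, at 58% of the stretch of the path in which the bonds change, the electronic energy at B3LYP-D3(BJ)/def2-SVP in the gas phase is 34.6 kcal/mol above the minimum at the reactant end of the path, with B9-C6 at 1.83 Å (bond order 0.54), B9-C8 at 1.86 Å (0.52). The climb comes out as a 32.9 kcal/mol barrier at ωB97M-V/def2-TZVP//B3LYP-D3(BJ)/def2-SVP in the gas phase, in electronic energy, above the minimum at the reactant end of the path. The calculation finds a 34.6 kcal/mol barrier at B3LYP-D3(BJ)/def2-SVP in the gas phase, in electronic energy, above the minimum at the reactant end of the path. The blind forecast of 36.0 kcal/mol for the barrier in electronic energy above the minimum at the reactant end of the path at B3LYP-D3(BJ)/def2-SVP in the gas phase lies 1.4 kcal/mol over the calculated value and counts as a hit. On the position of the saddle, the blind forecast that the transition state would be central holds: judged by how far the bond changes have come at the transition state, 52% on average (under 40% early, over 60% late), the transition state is central; the per cent of the stretch says where it lies on the way, which is another measure. Do the two boron-carbon bonds change together or one after the other? The blind forecast that the two bonds would change together along the path is left without a verdict here. The forecast that the path would run in one stage holds: the path has a single stage. The path goes on beyond the point at 58% of the stretch of the path in which the bonds change: the energy there is still 37.5 kcal/mol above the minimum at the product end of the path. The calculation gives a reaction energy of -2.9 kcal/mol at B3LYP-D3(BJ)/def2-SVP in the gas phase, in electronic energy, between the minima at the two ends of the path. A path's ends need not be the lowest conformers: between the lowest located minima of the two sides, ωB97M-V/def2-TZVP gives an electronic reaction energy of +2.2 kcal/mol, so the reaction as a whole is uphill.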